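How high is the barrier of the step `C/[N+:2]([O-:7])=[CH:8]/c1ccc(F)cc1.COC[C:4]#[CH:1]>>COC[C:4]1=[CH:1][O:7][N:2](C)[C@@H:8]1c1ccc(F)cc1`, and what does the quoted number depend on?

C8 carries a hydrogen and the para-fluorophenyl ring, and it is double-bonded to N2. N2 bears a methyl group and O7, which holds the formal negative charge against the formal positive charge on N2. On the other partner, C4 carries the methoxymethyl group and C1 carries only a hydrogen. Two bonds form, C8-C4 and O7-C1, while C8-N2 drops to a single bond and C1-C4 drops from a triple to a double bond. The step drawn here, read from left to right, is a 1,3-dipolar cycloaddition of a nitrone to an alkyne.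

From the structures one would expect an unactivated alkyne to offer no strong frontier-orbital boost. The forecaster reasoned that the para-fluorophenyl ring must partly break its conjugation as C8 pyramidalizes, and that this adds to the cost. Having the aryl ring next to the methoxymethyl group should add further to the barrier. The forecaster reasoned that two new single bonds replacing two pi bonds should release energy. It expected the weak nitrogen-oxygen single bond and the lost aryl conjugation to cut into that gain.

The setting, unless another is named: electronic energy, ωB97M-V/def2-TZVP//B3LYP-D3(BJ)/def2-SVP, the gas phase, with a barrier measured from the separated molecules. The calculation gives a 12.7 kcal/mol barrier above the separated molecules, in electronic energy at ωB97M-V/def2-TZVP//B3LYP-D3(BJ)/def2-SVP in the gas phase. The blind forecast of 18.0 kcal/mol for the barrier in electronic energy above the separated molecules at ωB97M-V/def2-TZVP//B3LYP-D3(BJ)/def2-SVP in the gas phase came out 5.3 kcal/mol too high.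

With zero-point energy the saddle point stands at a 13.8 kcal/mol barrier above the separated molecules, in electronic energy with zero-point energy at ωB97M-V/def2-TZVP//B3LYP-D3(BJ)/def2-SVP in the gas phase. The enthalpy of activation is the heat content of the saddle point minus that of the starting molecules: electronic energy plus zero-point energy, thermal energy and the pressure-volume term. Enthalpy comes next, with a 13.3 kcal/mol barrier above the separated molecules, in enthalpy at ωB97M-V/def2-TZVP//B3LYP-D3(BJ)/def2-SVP in the gas phase. Free energy brings a 27.2 kcal/mol barrier above the separated molecules, in free energy (harmonic, 1 atm) at ωB97M-V/def2-TZVP//B3LYP-D3(BJ)/def2-SVP in the gas phase. Treating the low modes after Grimme brings a 27.8 kcal/mol barrier above the separated molecules, in free energy (low modes after Grimme, 1 atm) at ωB97M-V/def2-TZVP//B3LYP-D3(BJ)/def2-SVP in the gas phase. The molar standard state gives a 25.3 kcal/mol barrier above the separated molecules, in free energy (harmonic, 1 M) at ωB97M-V/def2-TZVP//B3LYP-D3(BJ)/def2-SVP in the gas phase. Combining that standard state with the Grimme treatment gives a 26.0 kcal/mol barrier above the separated molecules, in free energy (low modes after Grimme, 1 M) at ωB97M-V/def2-TZVP//B3LYP-D3(BJ)/def2-SVP in the gas phase.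

The second starting point is the complex of the two partners. Counting from it yields a 20.2 kcal/mol barrier above the complex of the two partners, in electronic energy at ωB97M-V/def2-TZVP//B3LYP-D3(BJ)/def2-SVP in the gas phase. In enthalpy the same count shows a 19.4 kcal/mol barrier above the complex of the two partners, in enthalpy at ωB97M-V/def2-TZVP//B3LYP-D3(BJ)/def2-SVP in the gas phase. In free energy it shows a 23.1 kcal/mol barrier above the complex of the two partners, in free energy (harmonic, 1 atm) at ωB97M-V/def2-TZVP//B3LYP-D3(BJ)/def2-SVP in the gas phase.

The step leads to the ring. The path shows a -37.7 kcal/mol reaction energy between the minima at the two ends of the path, in electronic energy at B3LYP-D3(BJ)/def2-SVP in the gas phase. The refined energies show a -41.0 kcal/mol reaction energy between the minima at the two ends of the path, in electronic energy at ωB97M-V/def2-TZVP//B3LYP-D3(BJ)/def2-SVP in the gas phase. The two sides show a -48.5 kcal/mol reaction energy between the separate, relaxed molecules of the two sides, in electronic energy at ωB97M-V/def2-TZVP//B3LYP-D3(BJ)/def2-SVP in the gas phase. The blind forecast of -35.0 kcal/mol for the reaction energy in electronic energy between the separate, relaxed molecules of the two sides at ωB97M-V/def2-TZVP//B3LYP-D3(BJ)/def2-SVP in the gas phase came out 13.5 kcal/mol too high.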